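The bonds to make and break come straight off the drawing: `CC(=O)O[C:1](=[CH2:3])[CH-:5][N+:9](C)=[CH2:7]>>CC(=O)O[C:1]1=[CH:5][N:9](C)[CH2:7][CH2:3]1`. As drawn, from left to right, this step is a 1,5-electrocyclisation of a C-vinyl azomethine ylide. C7-C3 is the one new bond to make, and it joins the two methylene ends of the reactant. No sigma bond has to break outright, and no atom leaves or changes places. Three bonds already present change their order instead: C5-C1 rises to a double bond, N9-C7 drops to a single bond, and C1-C3 drops to a single bond.

The reactant is an open chain of five heavy atoms, running C3, C1, C5, N9, C7. C3 is a bare methylene end, doubly bonded to C1. C1 carries no hydrogen; its third bond goes to the oxygen of an acetate group, which puts the ester on the inner carbon of the vinyl part. C5 bears one hydrogen and the formal negative charge. Its neighbour N9 bears the formal positive charge, a methyl group and a double bond to C7, the other bare methylene end.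

In the product, C7-C3 closes a five-membered ring of C1, C5, N9, C7 and C3, and the formal charges are gone. The acetate oxygen now sits on a ring alkene carbon, C1, whose partner C5 keeps its one hydrogen. N9 is a neutral ring nitrogen that still carries its methyl group, and C3 and C7 are neighbouring ring methylenes.

Both barriers are electronic energies in the gas phase, counted from the reactant at its lowest located minimum, on geometries from B3LYP-D3(BJ)/def2-SVP. -1.8 kcal/mol: by so much this step's barrier moves from B3LYP-D3(BJ)/def2-SVP, 10.7 kcal/mol, to ωB97M-V/def2-TZVP, 8.9 kcal/mol. In its class, 93 steps computed alike, the same change comes to -1.6 kcal/mol in the median and to between -1.9 kcal/mol and -0.6 kcal/mol in eight of ten: this step lies inside that span. The barrier at B3LYP-D3(BJ)/def2-SVP with the class's median added came within 1.0 kcal/mol of the barrier at ωB97M-V/def2-TZVP in eight of ten or more of these steps: allow for as much on a next step of the class. For this step the sum is 9.1 kcal/mol and the barrier at ωB97M-V/def2-TZVP 8.9 kcal/mol: 0.2 kcal/mol apart, within the allowance; taken as it is, the barrier at B3LYP-D3(BJ)/def2-SVP misses that at ωB97M-V/def2-TZVP by 1.8 kcal/mol; this step is one of the 93 steps counted.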